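The forecaster could see the two drawn structures, the bonds that change, and the level and medium of the calculation; it saw no energy, no distance and no bond order. The reactant `C[Si:9](C)(C)[CH2:7][C:2](Oc1ccccc1)=[O:8]` carries a trimethylsilyl group on the methylene carbon C7, which is joined to the ester carbon C2. That carbon bears the carbonyl oxygen O8 and a phenoxy group. In the product `C[Si:9](C)(C)[O:8][C:2](Oc1ccccc1)=[CH2:7]` the silyl group sits on O8 and C7 has become a terminal methylene end. Reading the two drawings against each other, Si9-O8 forms and Si9-C7 breaks. C7-C2 rises to a double bond, and C2-O8 drops to a single bond.

From these structures the forecaster pictured a migration of silicon from carbon to oxygen in which silicon would be bound to both C7 and O8 while it crosses. The forecaster reasoned that the phenoxy group would take up negative charge gathering on the fragment from C7 to O8, and that this should ease the climb. It reasoned also that the small ring of reacting atoms, the extra neighbour at silicon and a weakly nucleophilic carbonyl oxygen should keep the cost up. The barrier was guessed from the balance of these considerations. For the geometry, the forecaster expected the departing bond to be stretched beyond a normal single bond of its kind. The arriving bond should, in the forecaster's view, still be longer than in a finished silyl ether. The forecaster assumed that both bonds would be changed to a like extent, and it expected a saddle point midway between the two ends.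

The geometry comes first. The breaking bond starts from an Si9-C7 distance of 1.92 Å at the reactant end of the path, and the optimised saddle point has an Si9-C7 distance of 2.35 Å at the transition state. For this bond, the forecast of 2.25 Å for Si9-C7 came out 0.10 Å too short, which counts as a hit. On the oxygen side the same structure shows an Si9-O8 distance of 1.98 Å, to be set beside an Si9-O8 distance of 1.71 Å at the product end of the path. The blind forecast of 1.98 Å for Si9-O8 at the transition state came out exactly right, which counts as a hit. The motion across the saddle point is described by a single imaginary frequency of 392i cm-1.

How far the bonds have come is a matter of bond orders, and here by bond order is meant the Wiberg bond order in the IAO basis, by charge the IAO charge, at B3LYP-D3(BJ)/def2-SVP. In the calculation, Si9-O8 stands at 53% of its change in bond order at the transition state, and Si9-C7 stands at 58% of its change in bond order. The two bonds between them have a C7-C2 bond order of 1.34 and a C2-O8 bond order of 1.32. As to the place of the saddle point, the blind forecast that the transition state would be central holds: the transition state is central.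

There remains the height of the climb. For the energies, the level is ωB97M-V/def2-TZVP//B3LYP-D3(BJ)/def2-SVP in the gas phase and the energies are given in enthalpy, unless something else is named; a barrier is counted from the minimum at the reactant end of the path. The two ends of the path are separated by a reaction energy in enthalpy between the minima at the two ends of the path at ωB97M-V/def2-TZVP//B3LYP-D3(BJ)/def2-SVP in the gas phase that comes to 1.6 kcal/mol. The migration has a barrier in enthalpy above the minimum at the reactant end of the path at ωB97M-V/def2-TZVP//B3LYP-D3(BJ)/def2-SVP in the gas phase that comes to 35.3 kcal/mol. On that quantity, the blind forecast of 29.0 kcal/mol for the barrier in enthalpy above the minimum at the reactant end of the path at ωB97M-V/def2-TZVP//B3LYP-D3(BJ)/def2-SVP in the gas phase came out 6.3 kcal/mol too low.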